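`CC(=O)[N-:3]/[N+:6](C)=[N:5]/C.C[C:9]#[C:7]CC#N`

Let us begin with what sits on the atoms that will react. N3 carries an acetyl group and the formal negative charge, N6 carries a methyl group and the formal positive charge, and N5 carries a methyl group. On the other partner, C9 bears a methyl group and C7 bears a cyanomethyl group. We write the whole thing on the board: `CC(=O)[N-:3]/[N+:6](C)=[N:5]/C.C[C:9]#[C:7]CC#N>>CC(=O)[N:3]1[N:6](C)[N:5](C)[C:7](CC#N)=[C:9]1C`.

As drawn, from left to right, this step is a 1,3-dipolar cycloaddition of an azimine to an alkyne.

N5-C7 and N3-C9 are the new bonds. C7-C9 is drawn triple on the left and double on the right, and N5-N6 goes from double to single. The drawn product holds a ring of five atoms.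

How high should the climb be, looking only at these structures? The forecaster reasoned that the acetyl group would spread the negative charge into its carbonyl and leave N3 a poorer nucleophilic terminus. It judged the alkyne to be unactivated. The forecaster argued that the methylene would insulate the cyano group from the triple bond. It reasoned that such a dipole and such an alkyne should react sluggishly. The forecaster expected a strongly negative reaction energy from trading pi bonding for two new bonds to carbon. It reasoned that three consecutive nitrogens with repelling lone pairs should trim that gain.

Now we need a common footing for the numbers: what follows is electronic energy at ωB97M-V/def2-TZVP on geometries from B3LYP-D3(BJ)/def2-SVP in the gas phase wherever nothing else is named, with each barrier counted from the separated molecules. The calculation arrives at a barrier in electronic energy above the separated molecules at ωB97M-V/def2-TZVP//B3LYP-D3(BJ)/def2-SVP in the gas phase that comes to 10.2 kcal/mol. On the height of this climb, the blind forecast of 24.0 kcal/mol for the barrier in electronic energy above the separated molecules at ωB97M-V/def2-TZVP//B3LYP-D3(BJ)/def2-SVP in the gas phase lies 13.8 kcal/mol over the calculated value.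

Let us walk through the kinds of energy at this one saddle point. Zero-point energy is the vibrational energy that a molecule keeps even in its lowest vibrational state. Including it, we reach a barrier in electronic energy with zero-point energy above the separated molecules at ωB97M-V/def2-TZVP//B3LYP-D3(BJ)/def2-SVP in the gas phase that comes to 11.7 kcal/mol. Next on the board comes a barrier in enthalpy above the separated molecules at ωB97M-V/def2-TZVP//B3LYP-D3(BJ)/def2-SVP in the gas phase that comes to 10.9 kcal/mol. We then write down a barrier in free energy (harmonic, 1 atm) above the separated molecules at ωB97M-V/def2-TZVP//B3LYP-D3(BJ)/def2-SVP in the gas phase that comes to 26.1 kcal/mol. Treating the low modes after Grimme, we have a barrier in free energy (low modes after Grimme, 1 atm) above the separated molecules at ωB97M-V/def2-TZVP//B3LYP-D3(BJ)/def2-SVP in the gas phase that comes to 26.2 kcal/mol. Changing the standard state, we arrive at a barrier in free energy (harmonic, 1 M) above the separated molecules at ωB97M-V/def2-TZVP//B3LYP-D3(BJ)/def2-SVP in the gas phase that comes to 24.2 kcal/mol. With both changes in place, we get a barrier in free energy (low modes after Grimme, 1 M) above the separated molecules at ωB97M-V/def2-TZVP//B3LYP-D3(BJ)/def2-SVP in the gas phase that comes to 24.3 kcal/mol.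

So far every count has started from the separated molecules. The two partners also form a complex, and that gives us a second place to start. From there we find a barrier in electronic energy above the complex of the two partners at ωB97M-V/def2-TZVP//B3LYP-D3(BJ)/def2-SVP in the gas phase that comes to 19.6 kcal/mol. The same start in free energy gives a barrier in free energy (harmonic, 1 atm) above the complex of the two partners at ωB97M-V/def2-TZVP//B3LYP-D3(BJ)/def2-SVP in the gas phase that comes to 22.5 kcal/mol.

Where does the step lead?

The path ends with a reaction energy in electronic energy between the minima at the two ends of the path at ωB97M-V/def2-TZVP//B3LYP-D3(BJ)/def2-SVP in the gas phase that comes to -50.6 kcal/mol. We also note a reaction energy in electronic energy between the minima at the two ends of the path at B3LYP-D3(BJ)/def2-SVP in the gas phase that comes to -48.4 kcal/mol. We add a reaction energy in electronic energy between the separate, relaxed molecules of the two sides at ωB97M-V/def2-TZVP//B3LYP-D3(BJ)/def2-SVP in the gas phase that comes to -66.1 kcal/mol. The blind forecast of -38.0 kcal/mol for the reaction energy in electronic energy between the separate, relaxed molecules of the two sides at ωB97M-V/def2-TZVP//B3LYP-D3(BJ)/def2-SVP in the gas phase lies 28.1 kcal/mol over the calculated value.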